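In `[H]/[N:3]=[C:8](\C)N[CH:1]([NH2:4])[CH3:6]>>[H]/[N:4]=[CH:1]/N[C:8](C)([NH2:3])[CH3:6]` two bonds have to be made, C6-C8 and N3-H4, and two have to be broken, C1-C6 and N4-H4. The steps of its class are taken from two public data sets and computed anew: those in which the same pattern of bonds between the same elements forms, breaks and changes in order. The reactant is an open-chain amidine. Its amidine carbon, C8, carries a methyl group that bears no label, a double bond to N3, and a bridging nitrogen with one hydrogen. N3 carries one hydrogen. The bridging nitrogen is also bonded to C1, a carbon with one hydrogen, the methyl group C6 and the amino nitrogen N4, and H4 is one of the two hydrogens on N4. Neither molecule contains a ring as drawn, and both are neutral. The bridging nitrogen stands on neither list of changing bonds: it stays bonded to C1 and to C8 throughout. Read across the drawing, the methyl group C6 passes from C1 to C8, and H4 passes from N4 to N3. C8-N3 drops to a single bond, and C1-N4 rises to a double bond. At the saddle point the reacting atoms form a ring of six atoms, in the sequence C6, C8, N3, H4, N4, C1. The product is a formamidine: N4 now has one hydrogen and a double bond to C1, and C1 has its hydrogen and the bridging nitrogen as its other partners. C8 is now a saturated carbon bearing two methyl groups, the bridging nitrogen and N3, which has become an amino nitrogen with two hydrogens. Electronic energies in the gas phase, barriers from the minimum at the reactant end of the path; both levels on geometries from B3LYP-D3(BJ)/def2-SVP. At B3LYP/def2-SVP this step's barrier is 83.6 kcal/mol, at B3LYP-D3(BJ)/def2-SVP 81.5 kcal/mol: a move by -2.1 kcal/mol. Its class, 42 steps computed alike, has a median of -0.8 kcal/mol for that change, with eight of ten from -2.1 kcal/mol to +0.1 kcal/mol: this step lies at the lower edge of that span. A next step of this class computed alike: its barrier at B3LYP/def2-SVP plus the class's median, give or take 1.3 kcal/mol, is what to expect at B3LYP-D3(BJ)/def2-SVP: it held in eight of ten or more of these steps. On this step itself 83.6 kcal/mol with the median added gives 82.8 kcal/mol, 1.3 kcal/mol from the 81.5 kcal/mol at B3LYP-D3(BJ)/def2-SVP: within that allowance; without the median added the miss is 2.1 kcal/mol; this step is one of the 42 steps counted.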